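`CCC(C)(C)[C:9]#[CH:3].Cl[B:7](Cl)[Cl:2]>>CCC(C)(C)/[C:9](=[CH:3]/[B:7](Cl)Cl)[Cl:2]`

`CC(C)(OC(F)(F)F)[C:9]#[CH:3].Cl[B:7](Cl)[Cl:2]>>CC(C)(OC(F)(F)F)/[C:9](=[CH:3]/[B:7](Cl)Cl)[Cl:2]`

Each of the two reactions drawn here, read from left to right, is a haloboration of an alkyne, boron and the halogen adding to one side over four centres.

The single change between the two structures is one group on the carbon next to the alkyne: an ethyl group in the ethyl member, a trifluoromethoxy group in the trifluoromethoxy member. In both members the alkyne is terminal. C3 carries the hydrogen, and C9 is bonded to an unlabelled, fully substituted carbon that also holds two methyl groups. The changed group stands on this carbon, next to C9; it is attached through a methylene carbon in the ethyl member and through oxygen in the trifluoromethoxy member. The partner in both members is boron trichloride, with B7 bonded to three chlorines, among them Cl2. In both reactions C3-B7 forms, C9-Cl2 forms and B7-Cl2 breaks. C3-C9 is drawn triple in the alkyne and double in the product. The other two chlorines remain on B7. Each product is an alkenyl dichloroborane: C3 bears the hydrogen and the dichloroboryl group, and C9 bears Cl2 and the fully substituted carbon, with Cl2 and B7 drawn on one side of the double bond.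

The numbers compared are electronic energies in the gas phase; for either member a barrier is the height above the separated molecules; at 1.0 kcal/mol or less a gap counts as too close to call; both levels are asked on one set of geometries, optimised at B3LYP-D3(BJ)/def2-SVP. The barriers at B3LYP/def2-SVP are 12.8 kcal/mol for the ethyl member and 19.1 kcal/mol for the trifluoromethoxy member; the gap is 6.3 kcal/mol, and the lower barrier is the ethyl member's. At B3LYP-D3(BJ)/def2-SVP the barrier is 3.9 kcal/mol for the ethyl member and 10.8 kcal/mol for the trifluoromethoxy member: the two lie 6.9 kcal/mol apart, and the ethyl member has the lower barrier. Going from B3LYP/def2-SVP to B3LYP-D3(BJ)/def2-SVP, the barrier of the ethyl member moves by -8.9 kcal/mol, that of the trifluoromethoxy member by -8.3 kcal/mol; the gap, the trifluoromethoxy member's barrier less the ethyl member's, goes from +6.3 kcal/mol to +6.9 kcal/mol: a move of 0.6 kcal/mol. Across 35 counted pairs of 39 reactions in this class, 7.3 kcal/mol is the median size of a barrier's move and 0.7 kcal/mol that of a gap's; eight of ten gaps move by 1.3 kcal/mol or less; among the 27 pairs with a called gap at B3LYP/def2-SVP the order is the same at B3LYP-D3(BJ)/def2-SVP for 26, the other way round for none and too close to call for 1; this pair is among those counted. If a further pair of this class is in question, carry the gap over from B3LYP/def2-SVP to B3LYP-D3(BJ)/def2-SVP unchanged and allow 1.3 kcal/mol, which covers eight cases of ten; the barriers themselves move at least twice as far: 7.3 kcal/mol in the median against 0.7 kcal/mol; the 1.3 kcal/mol comes from the spread of the gaps' moves and holds nothing of the error of either level. For this pair the gap's move is 0.6 kcal/mol: within the 1.3 kcal/mol of eight in ten; the ethyl member has the lower barrier at B3LYP/def2-SVP and at B3LYP-D3(BJ)/def2-SVP alike: the order holds.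

How often such an estimate holds was counted on some computed cases of the class; for further cases it may hold less often.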